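What are the bonds that have to be made and broken in `CO[C@@:4]1(c2ccncc2)[CH:8]=[CH:3][C:5]1=O>>CO/[C:4](c1ccncc1)=[CH:8]/[CH:3]=[C:5]=O`, and what sits on each atom involved?

As drawn, from left to right, this step is an electrocyclic ring opening of a cyclobutenone to a vinylketene.

Take the bonds in turn. C5-C4 breaks, and it is the one bond in the drawing that is lost outright. Nothing forms between atoms that were apart: the other three changes are changes of order along the same carbon chain. C8-C4 rises to a double bond. C5-C3 rises to a double bond. C3-C8 drops to a single bond.

Now the reactant, `CO[C@@:4]1(c2ccncc2)[CH:8]=[CH:3][C:5]1=O`. Its ring has four members, running C4, C8, C3, C5 and back to C4. C4 is the saturated ring carbon and a stereocentre: besides its two ring neighbours C8 and C5, it carries a methoxy group and a pyridine ring, attached through the ring carbon opposite the pyridine nitrogen. C8 and C3 are joined by the ring's double bond, and each carries one hydrogen. C5 is the carbonyl carbon, with its oxygen outside the ring, and it lies between C3 and C4. The bond that breaks joins the carbonyl carbon to the carbon with the two substituents.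

In the product, `CO/[C:4](=[CH:8]/[CH:3]=[C:5]=O)c1ccncc1`, the ring is gone and an open chain of four carbons runs from C4 to C5. C4, no longer a stereocentre, keeps the methoxy group and the pyridine ring and now stands in a double bond to C8. C5 now bears only its oxygen and C3, with a double bond to each: this is the ketene unit.

B3LYP-D3(BJ)/def2-SVP, gas phase, for energies, geometries and harmonic frequencies alike; in this class one molecule passes through the saddle point, and both barriers count from the minimum at the reactant end of the path. Vibrations keep half a quantum each even at absolute zero: the zero-point energy; its change on the way to the saddle point goes into the barrier. In electronic energy 19.8 kcal/mol, with zero-point energy 18.2 kcal/mol: this reaction's correction comes to -1.6 kcal/mol. In the 96 reactions counted for this class the median correction is -1.6 kcal/mol, four in five from -1.8 kcal/mol to -1.4 kcal/mol. What to try on a further reaction of the class: take off 1.6 kcal/mol, allow a margin of 0.2 kcal/mol; at least four cases in five stayed inside that. For this reaction the median correction gives 18.2 kcal/mol, the computed barrier 18.2 kcal/mol: a gap of 0.0 kcal/mol, inside the margin.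

How often such an estimate holds was counted on some computed cases of the class; for further cases it may hold less often.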